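`C[Si-:9](C)[S@H+:5]CCC1CCC1`

Si9-H5 has to form and S5-H5 has to break; those are the two bonds at stake in `C[Si-:9](C)[S@H+:5]CCC1CCC1>>C[SiH:9](C)[S:5]CCC1CCC1`. As drawn, from left to right, this step is a shift of a hydrogen from sulfur to silicon in the Lewis adduct of a silylene with a single thiol molecule, the second half of the insertion into the S-H bond, computed in the gas phase. On the left side, Si9 carries two methyl groups and a formal negative charge, and it is bonded to S5. S5 carries a formal positive charge, H5 and a side chain. That side chain is two methylene groups ending in a four-membered carbon ring. On the right side both formal charges are gone, the former H5 sits on Si9, and S5 keeps its chain. Si9-S5 is drawn as a single bond on both sides, so H5 travels between two atoms that are already joined.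

That leaves plain questions for anyone planning around this step. How stretched are the bonds to H5 at the top of the crossing? Which of them has come further? Where does the charge go, and how high is the climb?

Begin with where the hydrogen starts: the reactant has S5-H5 measuring 1.35 Å at the reactant end of the path. The optimised transition state has Si9-H5 at 1.70 Å and S5-H5 at 1.60 Å at the transition state, and the product end of the path has Si9-H5 measuring 1.49 Å at the product end of the path.

To follow how far each bond has come, note that the bond orders are of Wiberg's kind, in the IAO basis and the charges are IAO charges, at B3LYP-D3(BJ)/def2-SVP. The transition state carries an Si9-H5 bond order of 0.49 at the transition state and an S5-H5 bond order of 0.47. The link between the two heavy atoms stands at an Si9-S5 bond order of 0.68. Si9-H5 has made 56% of its change in bond order, and S5-H5 has made 54% of its change in bond order. Setting the two bonds against each other, at the transition state, Si9-H5 and S5-H5 are about equally far along. Seen along the path, the path runs in one stage, and the transition state is central.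

The drawing puts a minus on Si9 and a plus on S5. What do the computed charges say? The reactant has a charge of 0.28 e on Si9 at the reactant end of the path and a charge of 0.16 e on S5. The transition state has a charge of 0.51 e on Si9 at the transition state and a charge of -0.08 e on S5.

Now the cost of the crossing. Energies are given in free energy (harmonic, 1 M) at ωB97X-D/def2-TZVP//B3LYP-D3(BJ)/def2-SVP in the gas phase and a barrier is counted from the minimum at the reactant end of the path, unless something else is named. For the climb to the transition state, the calculation gives a barrier of 9.2 kcal/mol in free energy (harmonic, 1 M) above the minimum at the reactant end of the path at ωB97X-D/def2-TZVP//B3LYP-D3(BJ)/def2-SVP in the gas phase. And where does the step end? It closes with a -55.0 kcal/mol reaction energy in free energy (harmonic, 1 M) between the minima at the two ends of the path at ωB97X-D/def2-TZVP//B3LYP-D3(BJ)/def2-SVP in the gas phase.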